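The question is which bonds change in this step and what its barrier comes to. In `[CH:6]#[N+:4][NH-:5].CCO[C:8](C)=[CH2:3]>>CCO[C@@:8]1(C)[CH:6]=[N:4][NH:5][CH2:3]1`, C8 carries an ethoxy group and a methyl group and stands double-bonded to the methylene end C3, whereas C6 bears one hydrogen and N5 bears one hydrogen and the formal negative charge. As drawn, from left to right, this step is a 1,3-dipolar cycloaddition of a nitrile imine to an alkene. The nitrile imine `[CH:6]#[N+:4][NH-:5]` is an open chain of three atoms, C6, N4 and N5, with the formal positive charge on N4 and a triple bond C6-N4. The alkene `[CH2:3]=[C:8](C)OCC` brings its two carbons C8 and C3. C6-C8 forms and N5-C3 forms, and C8-C3 drops to a single bond. C6-N4 stands as a double bond in the product `CCO[C@@:8]1(C)[CH:6]=[N:4][NH:5][CH2:3]1`, a five-membered ring of C8, C6, N4, N5 and C3 with no formal charge, and C8 in it is a stereocentre drawn in one configuration. The zero of every barrier is the separated molecules; nothing was optimised in a solvent model: the gas-phase geometries are kept, and the energy in such a model is computed on them as they are; the barriers told here are electronic energies, all at B3LYP-D3(BJ)/def2-SVP. In the gas phase this step's barrier is 11.6 kcal/mol; in a conductor-like polarizable continuum model of toluene it is 13.4 kcal/mol; that makes a shift of +1.8 kcal/mol. In the class as counted, 217 steps, the median shift of the barrier is +1.2 kcal/mol; eight of ten lie between +0.8 kcal/mol and +1.7 kcal/mol; this step belongs to those counted and lies above that span. Turning to a further step of this class, add 1.2 kcal/mol to its barrier in the gas phase to estimate the one in the conductor-like model of toluene, the margin being 0.5 kcal/mol (so far does the span reach from its median); the margin is on the shift alone, not on how true the continuum model is. Worked through for this step, 11.6 kcal/mol plus 1.2 kcal/mol equals 12.8 kcal/mol; the calculation in the conductor-like model of toluene gives 13.4 kcal/mol; the two lie 0.6 kcal/mol apart, outside the margin; had nothing been added, 1.8 kcal/mol would lie between the two.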